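As drawn, `C[CH:3]=[N+:4]=[N-:1].C[C:6]#[C:9]c1cccnc1>>C[C@H:3]1[N:4]=[N:1][C:6](C)=[C:9]1c1cccnc1` puts a methyl group and one hydrogen on C3, the carbon end of the diazo unit, while N1 at the other end of that unit carries no substituent. On the alkyne, C6 bears a methyl group and C9 bears the pyridine ring.

The step drawn here, read from left to right, is a 1,3-dipolar cycloaddition of a diazo compound to an alkyne.

Partner A is `C[CH:3]=[N+:4]=[N-:1]`, which bears N1, C3 and N4, and partner B is `C[C:6]#[C:9]c1cccnc1`, which bears C6 and C9.

Two bonds form, C3-C9 and N1-C6, and a ring of five atoms closes. In the drawn product C3-N4 drops to a single bond and N4-N1 is a double bond. C9-C6 is a double bond there, where partner B has a triple bond.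

What might be read from these structures about the way the two ends of each partner meet? The forecaster reasoned that C3 was the more nucleophilic end of the dipole. It mistook C9 for the better acceptor, arguing that the developing bond could delocalize into the pyridine ring, though delocalization into that ring makes the far carbon, C6, the better acceptor. On that premise, the forecaster expected N1-C6 to lag, with a poorer nucleophile at N1 and what it took for a poorer electrophile at C6. C3-C9 was thus expected to be both shorter and further along at the transition state. The forecaster reasoned that an internal alkyne would be a sluggish partner, and it expected only mild activation from the pyridine ring.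

The geometry comes next. The optimised structure has C3-C9 at 2.28 Å and N1-C6 at 2.26 Å at the transition state, with a single imaginary frequency of 441i cm-1. On C3-C9, the blind forecast of 2.25 Å for C3-C9 at the transition state was 0.03 Å too short, which counts as a hit. The forecast of 2.55 Å for N1-C6 was 0.29 Å too long. For scale, the product end of the path has a C3-C9 distance of 1.50 Å at the product end of the path and an N1-C6 distance of 1.43 Å.

How far have the two forming bonds come at this point? The charges are IAO charges and the bond orders are of Wiberg's kind, in the IAO basis, at B3LYP-D3(BJ)/def2-SVP. The bond order of C3-C9 at the transition state, 0.28, and that of N1-C6, 0.27, are about the same. C3-C9 stands at 28% of its change in bond order at the transition state, and N1-C6 stands at 25% of its change in bond order. The structure carries a synchronicity of 0.95 at the transition state, and along the path the bonds change in one stage. The blind forecast that C3-C9 would be further along than N1-C6 at the transition state stays open: the calculation does not settle it.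

Where on the path does this structure lie? The transition state is early.

Which partner gives electrons? Partner A has given up 0.12 e of charge at the transition state, and partner B has taken up 0.12 e of charge at the transition state. Among the frontier orbitals, the gap from the HOMO of partner A to the LUMO of partner B at B3LYP-D3(BJ)/def2-SVP, 4.5 eV, is smaller than the gap from the HOMO of partner B to the LUMO of partner A at B3LYP-D3(BJ)/def2-SVP, 5.3 eV.

That leaves the energies, starting with how high the climb is. The setting, unless another is named: electronic energy, ωB97M-V/def2-TZVP//B3LYP-D3(BJ)/def2-SVP, the gas phase, with a barrier measured from the complex of the two partners. The calculation gives a 20.2 kcal/mol barrier above the complex of the two partners, in electronic energy at ωB97M-V/def2-TZVP//B3LYP-D3(BJ)/def2-SVP in the gas phase. The blind forecast of 19.0 kcal/mol for the barrier in electronic energy above the complex of the two partners at ωB97M-V/def2-TZVP//B3LYP-D3(BJ)/def2-SVP in the gas phase was 1.2 kcal/mol too low, which counts as a hit.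

The step ends with a reaction energy that comes to -53.2 kcal/mol between the minima at the two ends of the path, in electronic energy at ωB97M-V/def2-TZVP//B3LYP-D3(BJ)/def2-SVP in the gas phase.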